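Two bonds have to be dealt with in `C[BH-:1](C)[O+:3]=[CH:4]C1CCC1>>C[B:1](C)[O:3][CH2:4]C1CCC1`: H1-C4 has to be made and B1-H1 has to be broken. As drawn, from left to right, this step is a hydride shift from boron to carbon in the Lewis adduct of a borane and a carbonyl compound.

The reactant is `C[BH-:1](C)[O+:3]=[CH:4]C1CCC1`, and it is a charged pair within one neutral molecule. B1 has four neighbours: two methyl groups, H1 and O3. It bears the formal negative charge. O3 has two neighbours, B1 and C4, and it bears the formal positive charge. C4 is joined to O3 by a double bond, and it carries one hydrogen atom of its own and a cyclobutyl group, a ring of four carbons attached through one of its ring atoms. There is no drawn bond between B1 and C4; the two are linked through O3, and H1 has to cross from the one to the other.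

The product is `C[B:1](C)[O:3][CH2:4]C1CCC1`, and it carries no formal charges. B1 now has three neighbours, the same two methyl groups and O3. C4 has four: O3, the former H1, the hydrogen it had from the start, and the cyclobutyl group. It has become a methylene carbon between the oxygen and the ring.

Read bond by bond, the account is short. H1-C4 is the new bond, and B1-H1 is lost. C4-O3 drops to a single bond in the same step. B1-O3 is drawn single on both sides of the arrow. The two methyl groups on boron and the ring on C4 appear unchanged in their connections from one side to the other.

The drawings give connectivity and formal charges, and that is the limit of what they show. A path followed from the saddle point down to both ends adds what they lack. How far have the forming and the breaking bond come at the saddle point of this step, and where does that place it among the steps of its class?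

Counted from the minimum at the reactant end of the path, the energies are electronic, at B3LYP-D3(BJ)/def2-SVP in the gas phase; how far a bond has come is measured by the share made of its change in Wiberg bond order from end to end of the path. 10.9 kcal/mol up to the saddle point, -45.8 kcal/mol from end to end of the path. At the saddle point H1-C4 measures 1.92 Å (bond order 0.10) and B1-H1 measures 1.26 Å (bond order 0.80). On the mean the two forming and breaking bonds have come 13% of their way at the saddle point; the 85 steps of its class computed alike show a median of 10%, eight of ten between 4% and 14%: this step lies at the upper edge of that span, within a point of its end. Halved at the median of their reaction energies, -37.5 kcal/mol, these steps show a median of 12% at the saddle points of the more downhill half and of 10% in the other half: 2 points apart, the more downhill half the further along, but step by step the tie is weak (a correlation of -0.16 between reaction energy and progress; short of -0.50): in this class the two halves do not part clearly; this step is of the more downhill half. Its class beside two others computed alike, in the order of their median reaction energies; each gives that median and the median of how far the bonds have come at the saddle points: this step's own class, 85 steps: -37.5 kcal/mol, 10%; 39 steps of the kind a 1,3-dipolar cycloaddition of a nitrone to an imine: -12.6 kcal/mol, 44%; 82 steps of the kind a loss of dihydrogen from a cyclohexa-1,4-diene to an arene: -2.6 kcal/mol, 48%. Eight of ten or more of the steps of this step's class keep within 6 points of its median; allow for as much on a next step of the class.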